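Question: what barrier stands before the step `FC(F)(F)[n:3]1[n:5][cH:4][n:1][n:9]1>>FC(F)(F)[N-:3][N+:5]#[CH:4].[N:1]#[N:9]`, and how far does that barrier differ from one setting of the calculation to another?

Answer: C4-N1 and N3-N9 have to be broken, and no new bond has to be made between atoms that are unbonded in the ring. The two bonds that are lost flank the pair N1 and N9, so this pair leaves the ring as dinitrogen, `[N:1]#[N:9]`. Two other bonds change their order and stay intact. N9-N1, a ring bond in `FC(F)(F)[n:3]1[n:5][cH:4][n:1][n:9]1`, ends as the triple bond of that dinitrogen, and C4-N5, also a ring bond, ends as the carbon-nitrogen triple bond of `C#[N+][N-]C(F)(F)F`.

The ring as drawn has five atoms, four nitrogens and one carbon: N3, N5, C4, N1 and N9, closed by the link from N9 back to N3. C4 carries the one ring hydrogen and N3 carries the trifluoromethyl group, and both stay in place. N3 and N5 remain bonded to each other, so the atoms that remain form an open chain of three, N3, N5 and C4, with the trifluoromethyl group at the N3 end and the hydrogen at the C4 end. The ring as drawn bears no formal charges. The open chain bears two: negative on N3, whose neighbours are now N5 and the trifluoromethyl carbon, and positive on N5, which is bonded to N3 and C4. Each product as drawn is neutral overall. All four changes belong to the same step, and the path runs from the ring at one end to the two products at the other, over one saddle point. What is asked for is the barrier at that saddle point.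

No structure was relaxed in a solvent: each number there rests on single points at the gas-phase geometries and is set against the gas phase; energies are electronic, at B3LYP-D3(BJ)/def2-SVP, the barrier counted from the minimum at the reactant end of the path; 0.5 kcal/mol or less counts as about the same. For this cleavage of the ring the calculation gives a barrier of 33.2 kcal/mol in the gas phase. Acetonitrile raises the barrier by 0.5 kcal/mol in the conductor-like model and raises it by 1.7 kcal/mol in SMD: the first counts as about the same as in the gas phase. Toluene raises the barrier by 0.4 kcal/mol in the conductor-like model and raises it by 1.7 kcal/mol in SMD: the first counts as about the same as in the gas phase. In the conductor-like model the barrier comes out about the same in acetonitrile and in toluene: 0.1 kcal/mol apart. By charge is meant the IAO charge. The labelled atoms are the ring atoms of `FC(F)(F)[n:3]1[n:5][cH:4][n:1][n:9]1` as drawn, N3, N5, C4, N1 and N9; at them C4-N1 and N3-N9 break, and C4-N5 and N9-N1 become triple bonds. The labelled atoms bear 0.19 e less charge, whatever its sign, at the transition state than at the reactant end of the path. In every 100 steps computed alike whose labelled atoms bear over 0.10 e less charge, signs aside, at the transition state, acetonitrile in the conductor-like model lowers the barrier in 31, raises it in 34 and leaves it about the same in 35: this step belongs to the 35 with about the same barrier; in SMD acetonitrile raises this step's barrier.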